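Student: When these two molecules join into a ring, where on the path does the top lie, and do the two new bonds close one by one?

Let us begin with what the drawings show. The one partner is `Fc1ccc([C:4]#[N+:9][O-:3])cc1`. Its reacting unit is a chain of three atoms: carbon C4, nitrogen N9 and oxygen O3. C4 carries the fluorophenyl ring, N9 bears a formal positive charge, and O3 at the end of the chain bears a formal negative charge. The other partner is `CC/[CH:7]=[CH:2]/C=O`. Its carbon-carbon double bond runs from C7 to C2. C7 carries the ethyl group, and C2 carries the aldehyde group.

The product is `CC[C@@H:7]1[O:3][N:9]=[C:4](c2ccc(F)cc2)[C@H:2]1C=O`. Comparing the drawings tells which bonds change. C4-C2 forms, and O3-C7 forms, so a ring of five atoms closes in the product: C7, O3, N9, C4 and C2. In the drawings the triple bond C4-N9 becomes a double bond, and C2-C7 drops to a single bond. The fluorophenyl ring, the ethyl group and the aldehyde group keep their places on C4, C7 and C2.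

That leaves your questions open. How long are the two forming bonds on the way up, and what does the energy amount to there? Where does the transition state lie? How high is it? And what is the order of C4-C2 and O3-C7?

Two conventions are needed to follow the path. For energies, unless something else is named, an energy here is an electronic energy at B3LYP-D3(BJ)/def2-SVP in the gas phase, and a barrier is counted from the complex of the two partners. For the bonds, bond orders are Wiberg bond orders in the IAO basis.

Now walk from the reactant end. Look at the two gaps, from C4 to C2 and from O3 to C7, on the reactant side of the path: 26% into the stretch of the path in which the bonds change, the electronic energy at B3LYP-D3(BJ)/def2-SVP in the gas phase stands at 13.3 kcal/mol above the complex of the two partners; C4-C2 is 2.41 Å long (bond order 0.14), O3-C7 is 2.30 Å long (0.16).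

Where is the top of the hill? In the calculation, the transition state comes at 40% of the stretch of the path in which the bonds change. Its height comes out as a barrier of 15.1 kcal/mol in electronic energy above the complex of the two partners at B3LYP-D3(BJ)/def2-SVP in the gas phase. A second method on the same geometry yields a barrier of 17.3 kcal/mol in electronic energy above the complex of the two partners at ωB97M-V/def2-TZVP//B3LYP-D3(BJ)/def2-SVP in the gas phase.

Next, look at the same two distances and their bond orders on the product side of the top, and read the energy beside them: 73% into the stretch of the path in which the bonds change, the electronic energy at B3LYP-D3(BJ)/def2-SVP in the gas phase stands at 1.4 kcal/mol above the complex of the two partners; C4-C2 is 1.87 Å long (bond order 0.72), O3-C7 is 1.84 Å long (0.65).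

What remains is your question on the sequence of the two ring-closing bonds. The computed bond orders settle it: along the path C4-C2 and O3-C7 change together.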